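Before any number, what do the structures actually show? The reactant `CC(C)(C)[c:1]1[n:2][n:4](C)[c:6](=O)[o:3]1` is a ring of five atoms. A tert-butyl group sits on C1, a methyl group sits on N4, and C6 carries a carbonyl oxygen. O3 joins C1 to C6, while N2 is bonded to both C1 and N4. The step as drawn is `CC(C)(C)[c:1]1[n:2][n:4](C)[c:6](=O)[o:3]1>>CC(C)(C)[C:1]#[N+:2][N-:4]C.O=[C:6]=[O:3]`.

As drawn, from left to right, this step is a loss of carbon dioxide from a 1,3,4-oxadiazol-2(3H)-one to a nitrile imine.

Two bonds have to break, C1-O3 and N4-C6. C6-O3 rises to a double bond in the carbon dioxide. The other fragment is drawn with a triple bond at C1-N2, a positive charge on N2 and a negative charge on N4.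

Where does a number for this step come from? The saddle point and the minima on both sides were optimised at B3LYP-D3(BJ)/def2-SVP in the gas phase, and every other level here is a single point on those geometries. That leaves three things to ask. What does the dispersion term contribute to the barrier? How far does the number differ with another basis set? And how far with another functional?

Unless something else is named, an energy here is an electronic energy at B3LYP-D3(BJ)/def2-SVP in the gas phase, and a barrier is counted from the reactant at its lowest located minimum. Take the dispersion term to begin with: at B3LYP-D3(BJ)/def2-SVP, in electronic energy, the D3(BJ) dispersion term moves the barrier, counted from the reactant at its lowest located minimum, by 0.2 kcal/mol, which counts as about the same. One basis set comes next. Going from B3LYP-D3(BJ)/def2-SVP to B3LYP-D3(BJ)/6-31G(d)//B3LYP-D3(BJ)/def2-SVP, in electronic energy in the gas phase, moves the barrier, counted from the reactant at its lowest located minimum, by 0.6 kcal/mol, which counts as about the same. A second basis set is the next thing to check. Going from B3LYP-D3(BJ)/def2-SVP to B3LYP-D3(BJ)/def2-TZVP//B3LYP-D3(BJ)/def2-SVP, in electronic energy in the gas phase, lowers the barrier, counted from the reactant at its lowest located minimum, by 3.3 kcal/mol. Now comes a different functional, on that same basis set. Going from B3LYP-D3(BJ)/def2-SVP to ωB97X-D/def2-TZVP//B3LYP-D3(BJ)/def2-SVP, in electronic energy in the gas phase, raises the barrier, counted from the reactant at its lowest located minimum, by 4.0 kcal/mol.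

Shifts alone leave the barriers themselves unstated. What are they? On the geometries optimised at B3LYP-D3(BJ)/def2-SVP, the saddle point's and those of the minima on both sides, the barrier in electronic energy above the reactant at its lowest located minimum in the gas phase comes to 53.4 kcal/mol at B3LYP-D3(BJ)/def2-SVP, 53.3 kcal/mol at B3LYP/def2-SVP, 54.0 kcal/mol at B3LYP-D3(BJ)/6-31G(d), 50.1 kcal/mol at B3LYP-D3(BJ)/def2-TZVP and 57.4 kcal/mol at ωB97X-D/def2-TZVP.

The other end of the path needs the same check. What separates the products from the reactant at each of these levels? The starting figure is a reaction energy in electronic energy between the separate, relaxed molecules of the two sides at B3LYP-D3(BJ)/def2-SVP in the gas phase that comes to 50.8 kcal/mol. Next comes a reaction energy in electronic energy between the separate, relaxed molecules of the two sides at B3LYP/def2-SVP//B3LYP-D3(BJ)/def2-SVP in the gas phase that comes to 46.4 kcal/mol. Beside it stands a reaction energy in electronic energy between the separate, relaxed molecules of the two sides at B3LYP-D3(BJ)/6-31G(d)//B3LYP-D3(BJ)/def2-SVP in the gas phase that comes to 50.7 kcal/mol. Then comes a reaction energy in electronic energy between the separate, relaxed molecules of the two sides at B3LYP-D3(BJ)/def2-TZVP//B3LYP-D3(BJ)/def2-SVP in the gas phase that comes to 42.7 kcal/mol. The remaining figure is a reaction energy in electronic energy between the separate, relaxed molecules of the two sides at ωB97X-D/def2-TZVP//B3LYP-D3(BJ)/def2-SVP in the gas phase that comes to 50.2 kcal/mol.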